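The reactant `[H]/N=[c:5]1/o[c:2](O)[c:3](N)[n:6]1C` is a ring of five atoms: C5, an oxygen, C2, C3 and N6. C5 carries an exocyclic imine group, C2 a hydroxyl group, C3 an amino group and N6 a methyl group. In the product `[H]/N=[C:5]1/O[C@:2]1(O)/[C:3](N)=[N:6]/C` that ring is gone. C2-C5 forms, so that C5, the oxygen and C2 make a ring of three atoms. N6-C5 breaks, and the fragment of C3 and N6 hangs outside the small ring on C2. As drawn, N6-C3 rises to a double bond. C2, which keeps its hydroxyl group, becomes a saturated stereocentre. At the transition state the reacting atoms C2, C3, N6 and C5 form a ring of four atoms.

From the structures alone, the forecaster reasoned that the conversion would be costly. It reasoned that the stabilisation of the conjugated ring would be given up while a small ring with an exocyclic double bond is built. The forecaster thought that the amino and hydroxyl groups could not make up for this cost. The product was therefore expected to lie above the reactant, and the transition state was expected to look like the product, that is, to be late. On the sequence, the forecaster argued that C2 and C5 stand apart across the ring and that the bond from N6 to C5 would have to stretch and weaken before C2 could swing toward C5. The cleavage was expected to run ahead, with the closure expected to be completed beyond the saddle point. Such a sequence should give a path in two distinguishable stages over a single saddle point.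

The path itself can now be followed from the reactant end. Two conventions apply throughout: what follows is electronic energy at B3LYP-D3(BJ)/def2-SVP in the gas phase wherever nothing else is named, with each barrier counted from the minimum at the reactant end of the path. Also, bond orders are Wiberg bond orders in the IAO basis and charges are IAO charges. The place to look at the start is the pair of atoms across the ring and the bond that still ties N6 to C5: at 1% of the stretch of the path in which the bonds change the electronic energy at B3LYP-D3(BJ)/def2-SVP in the gas phase is 21.1 kcal/mol above the minimum at the reactant end of the path, with C2-C5 at 2.17 Å (bond order 0.01), N6-C5 at 1.45 Å (1.02).

How high is the top of the path? At the saddle point the calculation gives a barrier in electronic energy above the minimum at the reactant end of the path at B3LYP-D3(BJ)/def2-SVP in the gas phase that comes to 68.5 kcal/mol. A single-point energy on the same geometry yields a barrier in electronic energy above the minimum at the reactant end of the path at ωB97M-V/def2-TZVP//B3LYP-D3(BJ)/def2-SVP in the gas phase that comes to 69.6 kcal/mol. Regarding the height, the blind forecast of 55.0 kcal/mol for the barrier in electronic energy above the minimum at the reactant end of the path at B3LYP-D3(BJ)/def2-SVP in the gas phase came out 13.5 kcal/mol too low.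

Where on the path does this top lie? The transition state comes at 58% of the stretch of the path in which the bonds change. As to its position, the blind forecast that the transition state would be late does not hold: judged by how far the bond changes have come, the transition state is central.

Beyond the saddle point the same two distances remain the ones to watch, now on the product side: at 76% of the stretch of the path in which the bonds change the electronic energy at B3LYP-D3(BJ)/def2-SVP in the gas phase is 60.0 kcal/mol above the minimum at the reactant end of the path, with C2-C5 at 1.65 Å (bond order 0.71), N6-C5 at 2.14 Å (0.18).

Which of the two bonds changes before the other? The blind forecast that N6-C5 would change before C2-C5 along the path stays open: the calculation does not settle it. For the course of the path as a whole, the forecast that the path would run in two stages does not hold: along the path the bonds change in one stage.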